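`COC(OC)[C:5]1=[CH:7][CH:6]=[CH:3][C@@H:1]1[B:2](C)C`

Student: If I keep the same structures and change the level of theory, how far does the barrier of this step differ?

Tutor: The bond to be made is B2-C5 and the bond to be broken is B2-C1, in the step `COC(OC)[C:5]1=[CH:7][CH:6]=[CH:3][C@@H:1]1[B:2](C)C>>COC(OC)[C@@:5]1([B:2](C)C)[CH:7]=[CH:6][CH:3]=[CH:1]1`. Read the reactant from left to right. The ring has five carbons: C5, C7, C6, C3 and C1. C5 carries the dimethoxymethyl group, and C1 carries a hydrogen and the boron atom B2 with its two methyl groups. In the product, B2 stands on C5 beside the dimethoxymethyl group, and C1 has kept its hydrogen. C1 and C5 are neighbours in the ring, so the boron passes from one ring carbon to the next. The double bonds of the ring change places as well: C1-C3 rises to a double bond and C7-C6 rises to a double bond, while C5-C7 drops to a single bond and C6-C3 drops to a single bond.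

As drawn, from left to right, this step is a [1,5]-sigmatropic shift of a boryl group around a cyclopentadiene ring.

Now to your question. The saddle point and the minima on both sides were optimised at B3LYP-D3(BJ)/def2-SVP, and each other level is a single point on those same structures. Energies are given in electronic energy at B3LYP-D3(BJ)/def2-SVP in the gas phase, unless something else is named, and a barrier is counted from the reactant at its lowest located minimum. Three other levels stand beside the geometry's own. In which direction does each of them shift the barrier, and by how much? How high is the barrier at each level? And what is the reaction energy at each of the four?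

Take the shifts in turn, one level after another. Set against B3LYP-D3(BJ)/def2-SVP, M06-2X/6-311+G(d,p)//B3LYP-D3(BJ)/def2-SVP lowers the barrier, counted from the reactant at its lowest located minimum, by 2.3 kcal/mol, both in electronic energy in the gas phase. The next single point brings another functional and another basis set. Set against B3LYP-D3(BJ)/def2-SVP, PBE0-D3(BJ)/def2-TZVP//B3LYP-D3(BJ)/def2-SVP lowers the barrier, counted from the reactant at its lowest located minimum, by 3.5 kcal/mol, both in electronic energy in the gas phase. The last of the single points shares its basis set with the first of them and has a functional of its own. Set against B3LYP-D3(BJ)/def2-SVP, ωB97X-D/6-311+G(d,p)//B3LYP-D3(BJ)/def2-SVP moves the barrier, counted from the reactant at its lowest located minimum, by 0.6 kcal/mol, which counts as about the same, both in electronic energy in the gas phase.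

Now the barriers themselves, in the same order, with the geometry's own level at the head. Keeping the structures of the saddle point and of the minima on both sides as B3LYP-D3(BJ)/def2-SVP gave them, the barrier in electronic energy above the reactant at its lowest located minimum in the gas phase is 8.1 kcal/mol at B3LYP-D3(BJ)/def2-SVP, 5.8 kcal/mol at M06-2X/6-311+G(d,p), 4.6 kcal/mol at PBE0-D3(BJ)/def2-TZVP and 7.5 kcal/mol at ωB97X-D/6-311+G(d,p).

The two ends of the step have a number of their own at each level. The step carries a reaction energy of 4.1 kcal/mol in electronic energy between the separate, relaxed molecules of the two sides at B3LYP-D3(BJ)/def2-SVP in the gas phase. Beside it stands a reaction energy of 2.5 kcal/mol in electronic energy between the separate, relaxed molecules of the two sides at M06-2X/6-311+G(d,p)//B3LYP-D3(BJ)/def2-SVP in the gas phase. Next comes a reaction energy of 3.4 kcal/mol in electronic energy between the separate, relaxed molecules of the two sides at PBE0-D3(BJ)/def2-TZVP//B3LYP-D3(BJ)/def2-SVP in the gas phase. The last of the four is a reaction energy of 3.6 kcal/mol in electronic energy between the separate, relaxed molecules of the two sides at ωB97X-D/6-311+G(d,p)//B3LYP-D3(BJ)/def2-SVP in the gas phase.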